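`O=[c:6]1[o:4][n:7][c:2](-[c:5]2ccc(-c3cccc(F)c3)nc2)[o:9]1`

C2 is bonded to C5, a carbon of a pyridine ring, and C6 carries a carbonyl oxygen outside its own ring. N7 and O4 are bonded to each other, and O9 links C2 to C6. None of C2, C6, N7, O4 and O9 bears a hydrogen.

What is the reaction as drawn? It is `O=[c:6]1[o:4][n:7][c:2](-[c:5]2ccc(-c3cccc(F)c3)nc2)[o:9]1>>O=[C:6]=[O:4].Fc1cccc(-c2cc[c:5]([N:7]=[C:2]=[O:9])cn2)c1`.

The step drawn here, read from left to right, is a loss of carbon dioxide from a dioxazolone to an isocyanate (the Lossen type).

What does the reactant look like in full? Its dioxazolone ring is five-membered and holds two carbons, two oxygens and one nitrogen. Around this ring the atoms run C6, O4, N7, C2, O9 and back to C6.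

What lies beyond C5? The pyridine nitrogen stands one ring carbon away from C5. The carbon on the far side of that nitrogen bears a phenyl ring, and this phenyl ring has a fluorine meta to the link between the two rings.

Which bonds change? C5-C2 breaks, N7-O4 breaks and C6-O9 breaks. C5-N7 forms, and the pyridine ring passes from C2 to N7. C2-O9 rises to a double bond, and O4-C6 rises to a double bond.

What comes out? One molecule goes in and two come out. C6 leaves with O4 and its carbonyl oxygen as carbon dioxide. In the isocyanate, N7 bears the pyridine ring at C5 and remains bonded to C2, and C2 now bears only N7 and O9.

On geometries from B3LYP-D3(BJ)/def2-SVP throughout: electronic energies in the gas phase, with barriers from the reactant at its lowest located minimum.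

Between B3LYP/def2-SVP and B3LYP-D3(BJ)/def2-SVP this step's barrier moves by -0.3 kcal/mol: from 42.2 kcal/mol to 41.9 kcal/mol. In its class, 213 steps computed alike, the same change comes to -0.3 kcal/mol in the median and to between -0.6 kcal/mol and -0.2 kcal/mol in eight of ten: this step lies inside that span. A small median move, -0.3 kcal/mol: what counts on a next step of this class computed alike is the allowance, 0.3 kcal/mol around the barrier at B3LYP/def2-SVP with the median added: it held in eight of ten or more of these steps. For this step too the sum came within the allowance: 41.9 kcal/mol, 0.0 kcal/mol from its barrier at B3LYP-D3(BJ)/def2-SVP; with nothing added the two barriers lie 0.3 kcal/mol apart; this step is itself among the 213 steps counted.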